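`CO[C:7](=O)[C@:3]1(C)[CH:5]=[CH:8][CH:9]=[C:6]1COC(C)=O>>CO[C:7](=O)[C@H:5]1[C:3](C)=[C:6](COC(C)=O)[CH:9]=[CH:8]1`

`CO[C:7](=O)[C@@:3]1(C)[CH:5]=[CH:8][CH:9]=[C:6]1OC(C)C>>CO[C:7](=O)[C@@H:5]1[C:3](C)=[C:6](OC(C)C)[CH:9]=[CH:8]1`

Each of the two reactions drawn here, read from left to right, is a [1,5]-sigmatropic shift of an acyl group around a cyclopentadiene ring.

One change separates the two structures: the group on C6, acetoxymethyl in the acetoxymethyl member, isopropoxy in the isopropoxy member. In the acetoxymethyl member a methylene joins C6 to the oxygen of an acetate ester; in the isopropoxy member an oxygen stands directly on C6 and carries the isopropyl group. Everything else is shared. Each reactant is a cyclopentadiene, a ring of five carbons with one saturated position. That position is C3, which carries a methyl group and the methyl ester whose carbonyl carbon is C7. The ring double bonds as drawn are C5-C8 and C9-C6, and C5 is the ring neighbour of C3 on the side away from C6.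

In both members C7-C5 forms and C7-C3 breaks, in the same step. C3-C6 rises to a double bond, C8-C9 rises to a double bond, C5-C8 drops to a single bond and C9-C6 drops to a single bond. C6 is in neither the forming nor the breaking bond. It sits next to C3, one end of the breaking bond. Each product is again a cyclopentadiene, now with C5 as the saturated position, bearing its hydrogen and the methyl ester; C3 keeps its methyl group and C6 keeps its varied group.

Electronic energy and the level B3LYP-D3(BJ)/def2-SVP apply to every barrier here; which barrier is the lower is said only for gaps over 1.0 kcal/mol; the energies in both media rest on the geometries optimised in the gas phase; the two barriers have the same kind of zero: the reactant at its lowest located minimum.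

In the gas phase, the acetoxymethyl member has a barrier of 27.4 kcal/mol and the isopropoxy member one of 29.6 kcal/mol: the acetoxymethyl member has the lower barrier, by 2.2 kcal/mol.

The acetoxymethyl member's barrier stands at 28.8 kcal/mol and the isopropoxy member's at 29.7 kcal/mol in a conductor-like polarizable continuum model of acetonitrile, a gap of 0.9 kcal/mol: too close to call.

Going from the gas phase to the conductor-like model of acetonitrile, the barrier of the acetoxymethyl member moves by +1.4 kcal/mol, that of the isopropoxy member by +0.1 kcal/mol; the gap, the isopropoxy member's barrier less the acetoxymethyl member's, goes from +2.2 kcal/mol to +0.9 kcal/mol: a move of 1.3 kcal/mol.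

For the 119 pairs counted in this class, which 98 reactions make up, the sizes of the moves have these medians: 0.4 kcal/mol for a barrier, 0.3 kcal/mol for a gap; for eight of ten gaps the move is 0.7 kcal/mol or less; the order that is called in the gas phase, in 33 pairs, stands in the conductor-like model of acetonitrile in 28, is turned round in none and is too close to call in 5; the class's count takes in this pair too.

If a further pair of this class is in question, take the gap in the gas phase as the estimate of the gap in the conductor-like model of acetonitrile, usually to within 0.7 kcal/mol; a single barrier moves further, though by less than twice as much: 0.4 kcal/mol in the median against 0.3 kcal/mol; these numbers leave aside how near the continuum model comes to the truth.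

This pair's own move of the gap, 1.3 kcal/mol, lies beyond the 0.7 kcal/mol that covers eight cases of ten; the order of the two is called in the gas phase and too close to call in the conductor-like model of acetonitrile.

How often such an estimate holds was counted on some computed cases of the class; for further cases it may hold less often.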